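`COC(=O)[C:2](/[CH:8]=[CH:9]/c1cccc(F)c1)=[N+:4]=[N-:5]`

The one bond we have to make is C9-N5, no bond has to be broken, and the drawing on our board is `COC(=O)[C:2](/[CH:8]=[CH:9]/c1cccc(F)c1)=[N+:4]=[N-:5]>>COC(=O)[C:2]1=[CH:8][C@@H:9](c2cccc(F)c2)[N:5]=[N:4]1`. Let us read the left side atom by atom. C2 carries the methyl ester group and is joined to N4, and N5 is the terminal atom of the diazo unit, with the formal plus charge drawn on N4 and the formal minus charge drawn on N5. C2 is also joined to C8, and C8 is joined to C9 by a drawn double bond. C8 bears one hydrogen, and C9 bears one hydrogen and the fluorophenyl ring. So the chain runs N5, N4, C2, C8, C9, and its two ends are the atoms of the new bond.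

Now the right side. The drawn product has a ring of five atoms and carries no formal charges. C9 is now a saturated carbon, bonded to its hydrogen, the fluorophenyl ring, C8 and N5. C9-C8 drops to a single bond, C8-C2 rises to a double bond, and C2-N4 drops to a single bond. N4-N5 is drawn double on both sides. The ester group and the fluorophenyl ring are drawn alike on both sides.

As drawn, from left to right, this step is a 1,5-electrocyclisation of a vinyldiazo compound to a 3H-pyrazole.

We need our terms on the board. Barriers are counted from the minimum at the reactant end of the path; unless something else is named they are given in electronic energy, in the gas phase, at B3LYP-D3(BJ)/def2-SVP. The charges are IAO charges and the bond orders are of Wiberg's kind, in the IAO basis.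

We walk the path from the reactant end. The path has a single stage. The atoms to watch are C9 and N5, the two ends of the chain. In the calculation, at 2% of the stretch of the path in which the bonds change the electronic energy at B3LYP-D3(BJ)/def2-SVP in the gas phase is 19.9 kcal/mol above the minimum at the reactant end of the path, with C9-N5 at 2.60 Å (bond order 0.11).

Where does the transition state lie? The transition state comes at 44% of the stretch of the path in which the bonds change. How far have the bond changes come there? Judged by how far the bond changes have come, the transition state is central. How high is the climb to it? The computed climb comes out as a barrier of 27.9 kcal/mol in electronic energy above the minimum at the reactant end of the path at B3LYP-D3(BJ)/def2-SVP in the gas phase. Beside it we write a barrier of 28.0 kcal/mol in electronic energy above the minimum at the reactant end of the path at ωB97M-V/def2-TZVP//B3LYP-D3(BJ)/def2-SVP in the gas phase.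

Where along the stretch does the new bond reach the midpoint of its change? C9-N5 is half changed at 51% of the stretch of the path in which the bonds change.

Now we turn to the product side of the saddle point, and we keep our eyes on C9 and N5. On the computed path, at 73% of the stretch of the path in which the bonds change the electronic energy at B3LYP-D3(BJ)/def2-SVP in the gas phase is 22.7 kcal/mol above the minimum at the reactant end of the path, with C9-N5 at 1.82 Å (bond order 0.75). The point at 73% of that stretch is not the path's end: its energy stands 14.7 kcal/mol above the minimum at the product end of the path. The calculation gives a reaction energy of 8.0 kcal/mol in electronic energy between the minima at the two ends of the path at B3LYP-D3(BJ)/def2-SVP in the gas phase. B3LYP-D3(BJ)/def2-SVP puts this step's reaction energy too high: on the same geometries ωB97M-V/def2-TZVP gives -2.1 kcal/mol. Whether the step is uphill or downhill therefore depends on the level.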